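`CC(C)(C)[C@H:1]1[CH:4]=[CH:8][CH2:7][O:9][C:5]1=O`

A tert-butyl group and a hydrogen sit on C1, which lies next to the carbonyl carbon C5 and next to the alkene carbon C4, in the reaction `CC(C)(C)[C@H:1]1[CH:4]=[CH:8][CH2:7][O:9][C:5]1=O>>CC(C)(C)/[CH:1]=[CH:4]\[CH:8]=[CH2:7].O=[C:5]=[O:9]`. As drawn, from left to right, this step is a retro-hetero-Diels-Alder loss of carbon dioxide from a 3,6-dihydro-2-pyranone to a diene. The reactant `CC(C)(C)[C@H:1]1[CH:4]=[CH:8][CH2:7][O:9][C:5]1=O` holds one ring of six atoms, five carbons and one oxygen, and one stereocentre. C4 is double-bonded to C8, and each of these two alkene carbons bears one hydrogen. C8 is joined to the methylene carbon C7, C7 to the ring oxygen O9, and O9 to C5, which also bears the carbonyl oxygen, so C5 and O9 belong to the ester group of the ring. The tert-butyl group on C1 is the one carbon substituent on the ring. Two ring bonds break: C1-C5 breaks at one side of the ester group and C7-O9 breaks at the other. The three carbon-carbon bonds between C1 and C7 change their orders in alternation: C1-C4 rises to a double bond, C4-C8 drops to a single bond, and C8-C7 rises to a double bond. The new open chain `[CH2:7]=[CH:8]/[CH:4]=[CH:1]\C(C)(C)C` is a diene with a terminal methylene at C7 and the tert-butyl group still on C1; C1 is no longer a stereocentre, and its double bond is drawn Z, with the tert-butyl group and C8 on the same side. On the other side, O9-C5 rises to a double bond, and C5 with its two oxygens departs as carbon dioxide `O=C=O`. Barriers from the reactant at its lowest located minimum, in electronic energy, in the gas phase, on geometries optimised at B3LYP-D3(BJ)/def2-SVP. This step's barrier is 49.9 kcal/mol at B3LYP-D3(BJ)/def2-SVP and 46.7 kcal/mol at B3LYP-D3(BJ)/def2-TZVP: it moves by -3.2 kcal/mol. For that change the class's median is -2.9 kcal/mol over 476 steps computed alike; eight of ten lie between -3.5 kcal/mol and -2.3 kcal/mol; this step lies inside that span. Add the class's median to a barrier at B3LYP-D3(BJ)/def2-SVP: in eight of ten or more of these steps the sum lay within 0.6 kcal/mol of the barrier at B3LYP-D3(BJ)/def2-TZVP; on a next step of the class allow for as much. For this step the sum is 47.0 kcal/mol and the barrier at B3LYP-D3(BJ)/def2-TZVP 46.7 kcal/mol: 0.3 kcal/mol apart, within the allowance. With the geometries unchanged, a better level, ωB97M-V/def2-TZVP, gives this step a barrier of 55.7 kcal/mol.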